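`O=[S@@:2]1[CH2:1][CH:7]=[CH:4][CH2:5][O:6]1>>O=[S:2]=[O:6].[CH2:1]=[CH:7][CH:4]=[CH2:5]`

`COc1ccc([C:7]2=[CH:4][CH2:5][O:6][S@:2](=O)[CH2:1]2)cc1>>COc1ccc([C:7]([CH:4]=[CH2:5])=[CH2:1])cc1.O=[S:2]=[O:6]`

Taken from left to right as drawn, the one reaction is a retro-hetero-Diels-Alder loss of sulfur dioxide from a sultine to a diene and so is the other.

The hydrogen member and the 4-methoxyphenyl member both start from one six-membered ring, and its atoms run in the same sequence in each: sulfur S2, then the carbons C1, C7, C4 and C5, then oxygen O6, which is bonded to S2. S2 also carries a second oxygen, doubly bonded and unlabelled. On the right-hand side of each reaction the ring is gone and two separate molecules stand: sulfur dioxide, made of S2, O6 and the unlabelled oxygen, and the diene, an open chain of C1, C7, C4 and C5.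

Two bonds break: C1-S2 and C5-O6. The ring double bond C7-C4 drops to a single bond. C1-C7 rises to a double bond, C4-C5 rises to a double bond, and O6-S2 rises to a double bond.

The one group that changes stands on C7. In the hydrogen member C7 bears a hydrogen; in the 4-methoxyphenyl member it bears a benzene ring, joined through one ring carbon, with a methoxy group on the carbon opposite. On the left-hand side the group sits on a carbon of the ring double bond, and that carbon is next to C1, which loses its bond to S2. On the right-hand side it sits on the same atom, now an inner carbon of the diene. C7 is thus itself an atom whose bonds change, while C5, O6 and S2 are further off.

Reactants and products keep their gas-phase structures, and the solvent model is applied to these in a single-point calculation; either member's reaction energy is a difference between the separate, relaxed molecules of the two sides: right-hand side less left-hand side; reaction energies are ranked with their signs, the more negative being the lower, and not ranked at 1.0 kcal/mol or less apart; only the medium changes; the reaction energies stay electronic and at B3LYP-D3(BJ)/def2-SVP.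

In the gas phase the hydrogen member shows a reaction energy of 14.4 kcal/mol, the 4-methoxyphenyl member one of 16.7 kcal/mol, so that the hydrogen member lies 2.3 kcal/mol lower.

In a conductor-like polarizable continuum model of acetonitrile, 15.5 kcal/mol is computed as the reaction energy of the hydrogen member, 18.2 kcal/mol as that of the 4-methoxyphenyl member: a difference of 2.7 kcal/mol, and the hydrogen member lies lower.

The difference, the 4-methoxyphenyl member's reaction energy less the hydrogen member's, is what a formal exchange would cost or give: the 4-methoxyphenyl member's reaction forwards together with the hydrogen member's backwards.

The step from the gas phase to the conductor-like model of acetonitrile changes the reaction energy of the hydrogen member by +1.1 kcal/mol and that of the 4-methoxyphenyl member by +1.5 kcal/mol; with its sign, the difference is +2.3 kcal/mol before and +2.7 kcal/mol after the change, 0.4 kcal/mol apart.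

In this class, where 240 pairs of 221 reactions are counted, 0.3 kcal/mol is the median size of a difference's change, 0.6 kcal/mol that of a reaction energy's shift; in eight pairs out of ten the change is 0.7 kcal/mol or less; a lower member is named in the gas phase in 132 pairs; in the conductor-like model of acetonitrile that member stays lower in 120, gives way in none, and the call is too close in 12; this pair is part of that count.

If a further pair from the class is to be judged, take the difference in the conductor-like model of acetonitrile to be its value in the gas phase: within 0.7 kcal/mol of that value eight times out of ten; in 120 of the 132 ranked pairs the lower member stays the same; one reaction energy alone shifts by 0.6 kcal/mol in the median, at least double the 0.3 kcal/mol of a difference; what is measured is the change of medium, not the error of the continuum model.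

In this pair the difference changes by 0.4 kcal/mol, within the rule's 0.7 kcal/mol; and the hydrogen member keeps the lower reaction energy from the gas phase to the conductor-like model of acetonitrile.

How often such an estimate holds was counted on some computed cases of the class; for further cases it may hold less often.

Oxidised sulfur needs a larger basis than def2-SVP. The gas-phase reaction energies are better taken from ωB97M-V/def2-TZVP, which on the same geometries gives +8.8 kcal/mol for the hydrogen member and +10.1 kcal/mol for the 4-methoxyphenyl member.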